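Notes on a pair. The trifluoromethyl member: `[CH2:4]=[S+:2][O-:1].FC(F)(F)[C:6]#[CH:3]>>FC(F)(F)[C:6]1=[CH:3][O:1][S:2][CH2:4]1`. The 2-pyridyl member: `[CH2:4]=[S+:2][O-:1].c1ccc([C:6]#[CH:3])nc1>>c1ccc([C:6]2=[CH:3][O:1][S:2][CH2:4]2)nc1`. Read from left to right, both reactions drawn here are of one class: each is a 1,3-dipolar cycloaddition of a sulfine (a thiocarbonyl oxide) to an alkyne.

What stays the same in both: the sulfine, with the methylene carbon C4 double-bonded to S2 and S2 single-bonded to O1, a formal plus on S2 and a formal minus on O1. Each alkyne has the triple bond C6-C3, and C3 carries a hydrogen. The reacting atoms are the same in the trifluoromethyl member and the 2-pyridyl member. Two bonds form: C4-C6 is one new bond, O1-C3 the other. No bond is drawn as breaking. C4-S2 drops to a single bond, and C6-C3 goes from triple to double. The one thing changed is the group on C6: a trifluoromethyl group in the trifluoromethyl member, and in the 2-pyridyl member a pyridine ring joined through the carbon next to its nitrogen. C6 is an end of the new bond to C4, so the group stands directly on a reacting atom. Each product is a five-membered ring running C6, C3, O1, S2, C4, with a double bond between C6 and C3, no formal charges, and the group on C6.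

A gap is called only where it is larger than 1.0 kcal/mol; electronic energy and the gas phase apply to every barrier here; the energies at both levels rest on the geometries optimised at B3LYP-D3(BJ)/def2-SVP; the zero of both barriers is the separated molecules. At B3LYP-D3(BJ)/def2-SVP the calculation gives 7.9 kcal/mol for the trifluoromethyl member and 9.9 kcal/mol for the 2-pyridyl member, a gap of 2.0 kcal/mol with the trifluoromethyl member as the lower. At B3LYP-D3(BJ)/def2-TZVP, the trifluoromethyl member has a barrier of 15.5 kcal/mol and the 2-pyridyl member one of 17.7 kcal/mol: the trifluoromethyl member has the lower barrier, by 2.2 kcal/mol. Going from B3LYP-D3(BJ)/def2-SVP to B3LYP-D3(BJ)/def2-TZVP, the barrier of the trifluoromethyl member moves by +7.6 kcal/mol, that of the 2-pyridyl member by +7.8 kcal/mol; with its sign, as the 2-pyridyl member's barrier less the trifluoromethyl member's, the gap reads +2.0 kcal/mol and then +2.2 kcal/mol: a move of 0.2 kcal/mol. For the 562 pairs counted in this class, which 457 reactions make up, 8.1 kcal/mol is the median size of a barrier's move and 0.6 kcal/mol that of a gap's; eight of ten gaps move by 1.0 kcal/mol or less; counted over the 276 pairs whose gap is called at B3LYP-D3(BJ)/def2-SVP: the same order at B3LYP-D3(BJ)/def2-TZVP in 217, the other order in none, too close to call in 59; the count takes in this pair too. With a further pair of the class in view, what the gap is at B3LYP-D3(BJ)/def2-SVP serves as the estimate at B3LYP-D3(BJ)/def2-TZVP, and eight of ten stay within 1.0 kcal/mol of that; a barrier by itself moves by 8.1 kcal/mol in the median, at least twice as far as a gap (0.6 kcal/mol); what is counted is what the change of level does to a pair's gap, not the error of either level. This pair's own move of the gap, 0.2 kcal/mol, lies within the 1.0 kcal/mol that covers eight cases of ten; and the order stands: the lower barrier is the trifluoromethyl member's at B3LYP-D3(BJ)/def2-SVP and at B3LYP-D3(BJ)/def2-TZVP.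

How often such an estimate holds was counted on some computed cases of the class; for further cases it may hold less often.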